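`C[C@]1(Br)C[C@H:6]2[CH:8]=[CH:4][C@@H:3]1[C:7](=O)[O:5]2`

Bromine and a methyl group share one ring carbon next to C3 in the reaction `C[C@]1(Br)C[C@H:6]2[CH:8]=[CH:4][C@@H:3]1[C:7](=O)[O:5]2>>O=[C:7]=[O:5].C[C@]1(Br)C[CH:6]=[CH:8][CH:4]=[CH:3]1`. The step drawn here, read from left to right, is a retro-Diels-Alder loss of carbon dioxide from the bicyclic adduct of a 2-pyrone and an alkene. The reactant, `C[C@]1(Br)C[C@H:6]2[CH:8]=[CH:4][C@@H:3]1[C:7](=O)[O:5]2`, has C3 and C6 as its bridgeheads, each bearing one hydrogen, and three bridges of two atoms each join them. One bridge is the ester group, with its carbonyl carbon C7 on C3 and its ring oxygen O5 on C6. Another is the C4-C8 double bond, with C4 on C3 and C8 on C6. The third runs from C3 through the carbon bearing bromine and methyl, then through a methylene carbon, to C6. Three stereocentres are drawn in the reactant: C3, C6 and the carbon bearing bromine. The products are carbon dioxide, `O=[C:7]=[O:5]`, which holds C7 and O5, and the diene `C[C@@]1(Br)[CH:3]=[CH:4][CH:8]=[CH:6]C1`, a six-membered carbon ring. Two bonds of the reactant are gone on the product side: C3-C7 and C6-O5. O5-C7 rises to a double bond. In the diene, C3-C4 and C8-C6 each rise to a double bond, and C4-C8 drops to a single bond. C3 and C6 are alkene carbons there, with one hydrogen each. Electronic energies in the gas phase are used throughout; the geometries come from B3LYP-D3(BJ)/def2-SVP and stay the same at both levels; each reaction energy is taken between the separate, relaxed molecules of the two sides. The reaction energy of this step is -6.1 kcal/mol at M06-2X/def2-TZVP, -4.2 kcal/mol at ωB97M-V/def2-TZVP; that is a shift of +1.9 kcal/mol. In this class, with 384 steps counted, shifts run from +1.4 kcal/mol to +2.4 kcal/mol in eight cases of ten, with a median of +1.8 kcal/mol; this step, one of those counted, lies inside that span. With a further step of this class in hand, the estimate of the reaction energy at ωB97M-V/def2-TZVP is the value at M06-2X/def2-TZVP plus 1.8 kcal/mol, with a margin of 0.6 kcal/mol, as far as that span reaches from the median; it is the shift's spread that the margin measures: how near either level comes to the true value is another matter. Worked on this step, -6.1 kcal/mol plus 1.8 kcal/mol makes -4.3 kcal/mol; at ωB97M-V/def2-TZVP the calculation gives -4.2 kcal/mol, a gap of 0.1 kcal/mol, inside the margin.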